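What could the forecaster see, and what stayed hidden from it? It had the structures, the bonds that change, the level and the medium, and it had no number from the calculation. The reaction as drawn is `C1CC1[NH2+:4][BH3-:6].Fc1ccccc1[N:8]=[CH2:7]>>C1CC1[NH:4][BH2:6].Fc1ccccc1[NH:8][CH3:7]`. As drawn, from left to right, this step is a transfer of two hydrogens from an amine borane to an imine. Partner A is `[BH3-:6][NH2+:4]C1CC1`, which bears N4, H6, H4 and B6, and partner B is `[CH2:7]=[N:8]c1ccccc1F`, which bears C7 and N8. On the drawing, N4 carries the cyclopropyl ring, H4 and B6, and B6 carries H6. C7 and N8 are joined by a double bond, and N8 carries the ortho-fluorophenyl ring. H6 has to leave B6 for C7, and H4 has to leave N4 for N8.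

The forecaster pictured H6 moving as a hydride to C7 and H4 moving as a proton to N8 in one cyclic arrangement. It reasoned that the ortho-fluorophenyl group would draw electron density from the imine and make C7 easier to attack. It thought that the cyclopropyl group on N4 would slightly increase the hydridic character of the hydrogens on boron. The forecaster expected a barrier below that of an unactivated alkyl imine, and it guessed one definite value for it. It expected B6-H6 to be stretched from its normal length at the saddle point. It expected H6-C7 to be still long there. The forecaster judged the transition state central because the hydride should be well underway.

What has to be known next is the height of the barrier. Unless something else is named, barriers are counted from the complex of the two partners and given in electronic energy, in the gas phase, at ωB97M-V/def2-TZVP//B3LYP-D3(BJ)/def2-SVP. Keeping the structures of the saddle point and of the minima on both sides as B3LYP-D3(BJ)/def2-SVP gave them, the barrier in electronic energy above the complex of the two partners in the gas phase is 12.5 kcal/mol at B3LYP-D3(BJ)/def2-SVP, 14.7 kcal/mol at B3LYP-D3(BJ)/6-31G(d), 14.8 kcal/mol at B3LYP-D3(BJ)/def2-TZVP, 14.6 kcal/mol at ωB97X-D/def2-SVP and 18.0 kcal/mol at ωB97M-V/def2-TZVP. The blind forecast of 17.0 kcal/mol for the barrier in electronic energy above the complex of the two partners at ωB97M-V/def2-TZVP//B3LYP-D3(BJ)/def2-SVP in the gas phase lies 1.0 kcal/mol under the calculated value and counts as a hit. Between the two ends of the path lies a reaction energy that comes to -29.3 kcal/mol in electronic energy between the minima at the two ends of the path at ωB97M-V/def2-TZVP//B3LYP-D3(BJ)/def2-SVP in the gas phase.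

What does the saddle point ask of each partner? The electronic distortion energy of partner B at B3LYP-D3(BJ)/def2-SVP in the gas phase, 10.2 kcal/mol, is smaller than that of partner A, 18.8 kcal/mol. Against that stands an electronic interaction energy of -32.3 kcal/mol between the two distorted partners at the transition state at B3LYP-D3(BJ)/def2-SVP in the gas phase. Which pair of frontier orbitals stands nearer in energy? The gap from the HOMO of partner A to the LUMO of partner B at B3LYP-D3(BJ)/def2-SVP, 5.9 eV, is smaller than the gap from the HOMO of partner B to the LUMO of partner A at B3LYP-D3(BJ)/def2-SVP, 7.1 eV.

Now the geometry, beginning with the hydrogen on boron. The path opens with a B6-H6 distance of 1.23 Å at the reactant end of the path, and the saddle point has a B6-H6 distance of 1.38 Å at the transition state. The forecast of 1.38 Å for B6-H6 is exactly the calculated value and counts as a hit. The same hydrogen ends on carbon with an H6-C7 distance of 1.11 Å at the product end of the path, and the saddle point has an H6-C7 distance of 1.42 Å at the transition state. On the carbon side, the forecast of 1.50 Å for H6-C7 is 0.08 Å longer than the calculated value and counts as a hit. Turning to H4, the path opens with an H4-N4 distance of 1.04 Å at the reactant end of the path. At the saddle point come an H4-N4 distance of 1.13 Å at the transition state and an H4-N8 distance of 1.51 Å.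

Distances leave two questions open: where the charge goes, and how far each bond has come. Bond orders are Wiberg bond orders in the IAO basis and charges are IAO charges, at B3LYP-D3(BJ)/def2-SVP. On the boron side the path opens with B6 with a charge of -0.36 e at the reactant end of the path and H6 with a charge of -0.05 e. The saddle point then has B6 with a charge of -0.19 e at the transition state and H6 with a charge of 0.05 e. The imine side opens with N8 with a charge of -0.24 e at the reactant end of the path and arrives at N8 with a charge of -0.38 e at the transition state. Between the molecules, partner A has given up 0.25 e of charge at the transition state, and partner B has taken up 0.25 e of charge at the transition state.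

What remains is the position of the saddle point along the path. Along the path the bonds change in one stage. B6-H6 has covered 47% of the way to its product bond order at the transition state, and H6-C7 has covered 44% of the way to its product bond order. For the other hydrogen, H4-N4 has covered 23% of the way to its product bond order, and H4-N8 has covered 23% of the way to its product bond order. On average the four forming and breaking bonds stand at 34% of their change in bond order. The blind forecast that the transition state would be central does not hold: the transition state is early.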